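`Fc1ccc([C:2]#[N+:3][O-:5])cc1.C/[CH:9]=[CH:6]/C=O>>C[C@@H:9]1[C:2](c2ccc(F)cc2)=[N:3][O:5][C@H:6]1C=O`

`C=C[C:2]#[N+:3][O-:5].C/[CH:9]=[CH:6]/C=O>>C=C[C:2]1=[N:3][O:5][C@@H:6](C=O)[C@@H:9]1C`

Read from left to right, both reactions drawn here are of one class: each is a 1,3-dipolar cycloaddition of a nitrile oxide to an alkene.

The group on C2 is the single change between the two drawings: the 4-fluorophenyl member carries a 4-fluorophenyl ring there, the vinyl member a vinyl group. C2 is one of the reacting atoms and takes on a new bond, so the changed group sits directly on a reacting atom. In the 4-fluorophenyl member the ring is attached to C2 through the carbon opposite the fluorine; in the vinyl member the group is attached through one alkene carbon and ends in a methylene.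

Each nitrile oxide has the chain C2, N3, O5: C2 is triple-bonded to N3, which carries a positive formal charge, and O5 on N3 carries a negative one. The partner is the same in both members, an unsaturated aldehyde with a trans double bond between C9 and C6. C9 bears a methyl group and C6 bears the aldehyde group.

Two bonds form in each reaction: C2-C9 and O5-C6. C2-N3 drops to a double bond and C9-C6 drops to a single bond. The drawing breaks no bond outright, and the formal charges on N3 and O5 are gone from the products.

Each product is a five-membered ring running C2, N3, O5, C6, C9 and back to C2, with one double bond, C2-N3. Its C2 holds the varied group, its C9 the methyl group and its C6 the aldehyde group.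

Which barrier is the lower is said only for gaps over 1.0 kcal/mol; the two barriers have the same kind of zero: the separated molecules; both levels use one set of geometries, optimised at B3LYP-D3(BJ)/def2-SVP; the barriers are given in electronic energy, in the gas phase.

At B3LYP-D3(BJ)/def2-SVP the barrier is 8.1 kcal/mol for the 4-fluorophenyl member and 9.0 kcal/mol for the vinyl member; at 0.9 kcal/mol apart the two are too close to call.

The barriers at B3LYP-D3(BJ)/def2-TZVP are 11.8 kcal/mol for the 4-fluorophenyl member and 12.9 kcal/mol for the vinyl member; the gap is 1.1 kcal/mol, and the lower barrier is the 4-fluorophenyl member's.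

Going from B3LYP-D3(BJ)/def2-SVP to B3LYP-D3(BJ)/def2-TZVP, the barrier of the 4-fluorophenyl member moves by +3.7 kcal/mol, that of the vinyl member by +3.9 kcal/mol; with its sign, as the vinyl member's barrier less the 4-fluorophenyl member's, the gap reads +0.9 kcal/mol and then +1.1 kcal/mol: a move of 0.2 kcal/mol.

With 781 pairs of 884 reactions of this class counted, the sizes of the moves have these medians: 2.8 kcal/mol for a barrier, 0.3 kcal/mol for a gap; for eight of ten gaps the move is 0.7 kcal/mol or less; where the gap is called at B3LYP-D3(BJ)/def2-SVP, in 445 pairs, the order holds at B3LYP-D3(BJ)/def2-TZVP in 378, turns in none and is too close to call in 67; this pair is one of those counted.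

For a further pair of this class, the gap at B3LYP-D3(BJ)/def2-TZVP is estimated as the gap at B3LYP-D3(BJ)/def2-SVP, plus or minus 0.7 kcal/mol in eight cases of ten; a barrier by itself moves by 2.8 kcal/mol in the median, at least twice as far as a gap (0.3 kcal/mol); what is counted is what the change of level does to a pair's gap, not the error of either level.

With 0.2 kcal/mol, the move of this pair's gap lies within the allowance of 0.7 kcal/mol; too close to call at B3LYP-D3(BJ)/def2-SVP, the pair's order is called at B3LYP-D3(BJ)/def2-TZVP: the 4-fluorophenyl member has the lower barrier.

How often such an estimate holds was counted on some computed cases of the class; for further cases it may hold less often.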